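The forecaster saw two drawn structures and the list of bonds that change, and no number from any calculation. The reactant is `C=C(O)/C=C(\N)O`, the product `C=C=CC(N)(O)O`. With labels the step reads `C=[C:6]([OH:1])/[CH:3]=[C:8](\N)O>>C=[C:6]=[CH:3][C:8](N)(O)[OH:1]`.

What do the drawings alone say? The hydroxyl oxygen O1 sits on C6 in the reactant and on C8 in the product. C6-O1 breaks and C8-O1 forms. C3 lies between the two carbons, joined to each. The bond C8-C3 drops to a single bond, and C6-C3 rises to a double bond. C8 ends with an amino group and two hydroxyl groups, and C6 ends as the middle carbon of an allene. The reacting atoms O1, C6, C3 and C8 form a ring of four atoms at the transition state, and the hydrogen on O1 travels along with it.

How high should the barrier be? The forecaster reasoned that an oxygen bridging two carbons across a single atom would be sharply bent. It thought that the groups on C8 would do little to draw the incoming oxygen. The forecaster argued that the conjugation of the reactant would be given up on the way to the allene. On these points it expected a costly step.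

Where should the saddle point lie? The forecaster judged that the product should sit above the reactant, so that the transition state should look like the product. It expected the breaking bond to be the longer one there, and it expected the forming bond to be somewhat tighter.

Now to the calculation, beginning with geometry. The saddle point carries a single imaginary frequency of 622i cm-1, and the path runs in one stage. The forming contact comes out with C8-O1 measuring 1.84 Å at the transition state. The forecast of 1.95 Å for C8-O1 is 0.11 Å longer than the calculated value and counts as a hit.

What of the departing bond? It starts with C6-O1 measuring 1.38 Å at the reactant end of the path, and the optimised saddle point has C6-O1 measuring 1.82 Å at the transition state. On this distance, the forecast of 2.05 Å for C6-O1 is 0.23 Å longer than the calculated value.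

How far have the two bonds come? A convention is needed: by bond order is meant the Wiberg bond order in the IAO basis, by charge the IAO charge, at B3LYP-D3(BJ)/def2-SVP. On that scale C8-O1 has covered 48% of the way to its product bond order at the transition state, and C6-O1 has covered 55% of the way to its product bond order. On average the two forming and breaking bonds stand at 51% of their change in bond order. As to the place of the saddle point, the blind forecast that the transition state would be late does not hold: this is a central transition state.

How high is the climb? For the energies, barriers are counted from the minimum at the reactant end of the path; unless something else is named they are given in electronic energy, in the gas phase, at ωB97M-V/def2-TZVP//B3LYP-D3(BJ)/def2-SVP. The computed result is a 67.2 kcal/mol barrier in electronic energy above the minimum at the reactant end of the path at ωB97M-V/def2-TZVP//B3LYP-D3(BJ)/def2-SVP in the gas phase. The blind forecast of 50.0 kcal/mol for the barrier in electronic energy above the minimum at the reactant end of the path at ωB97M-V/def2-TZVP//B3LYP-D3(BJ)/def2-SVP in the gas phase lies 17.2 kcal/mol under the calculated value.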